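What can I read off this triazine and this alkyne before I ask about the barrier?

Look at what sits on the reacting atoms in the reaction as drawn: `c1ccc(-[c:1]2nc[cH:6][n:7][n:9]2)cc1.CC[C:2]#[CH:3]>>CC[c:2]1[c:1](-c2ccccc2)nc[cH:6][cH:3]1.[N:7]#[N:9]`. On the triazine ring, C1 carries a phenyl group and is bonded to N9 and to the ring's unlabelled nitrogen. C6 carries a hydrogen and is bonded to N7 and to an unlabelled ring carbon. In the alkyne, C2 and C3 share the triple bond; C2 carries an ethyl group and C3 carries a hydrogen.

The step drawn here, read from left to right, is a Diels-Alder reaction of a triazine or pyridazine with an alkyne in which dinitrogen leaves in the same kinetic step. From the saddle point the path followed at this level leads down to the aromatic ring and dinitrogen and passes the bicyclic adduct's geometry without stopping at a minimum.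

Now take the bonds one at a time. The triazine is a six-membered ring of three nitrogens and three carbons, and N7 and N9 are the neighbouring pair of nitrogens that separates C1 from C6 on one side of it. The alkyne's two carbons bridge those two ring atoms: C1-C2 forms, and C6-C3 forms. On the ring's side, C1-N9 breaks and N7-C6 breaks, which releases N7 and N9, still joined to each other, as dinitrogen, `[N:7]#[N:9]`. The new six-membered ring, `CC[c:2]1[cH:3][cH:6]cn[c:1]1-c1ccccc1`, has C2 and C3 in the place of N7 and N9 and keeps one nitrogen, the unlabelled one. Its C1 bears the phenyl group, its C2 bears the ethyl group, and its C3 bears a hydrogen.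

Both barriers are electronic energies in the gas phase, counted from the separated molecules, on geometries from B3LYP-D3(BJ)/def2-SVP. This step's barrier reads 29.5 kcal/mol at B3LYP/def2-SVP and 19.1 kcal/mol at B3LYP-D3(BJ)/def2-SVP, a move by -10.4 kcal/mol. In its class the 296 steps computed alike have a median move of -10.0 kcal/mol; eight of ten moves range from -11.9 kcal/mol to -8.5 kcal/mol: this step lies inside that span. The B3LYP-D3(BJ)/def2-SVP barrier of a next step computed alike is estimated from its B3LYP/def2-SVP barrier by adding the class's median, and 1.9 kcal/mol is the allowance: eight of ten or more of the counted steps lay inside. If nothing is added, this step's barrier at B3LYP/def2-SVP is 10.4 kcal/mol off the one at B3LYP-D3(BJ)/def2-SVP; adding the median gives 19.5 kcal/mol and leaves 0.4 kcal/mol: within the allowance. This step is itself among the 296 steps counted.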